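What does exchanging one group do to a ring closure when that group stands directly on a reacting carbon? The case is a pair. The propanoyl member is drawn as `CCC(=O)/[CH:3]=[S+:2]/[O-:5].FC(F)(F)[C:7]#[CH:8]>>CCC(=O)[C@H:3]1[S:2][O:5][C:7](C(F)(F)F)=[CH:8]1`, and the isopropyl member as `CC(C)/[CH:3]=[S+:2]/[O-:5].FC(F)(F)[C:7]#[CH:8]>>CC(C)[C@H:3]1[S:2][O:5][C:7](C(F)(F)F)=[CH:8]1`. The two differ at C3 and nowhere else: the partner with its trifluoromethyl group on C7 is common to both, as are S2 and O5. Two bonds form, C3-C8 and O5-C7, and the product holds a five-membered ring of C3, S2, O5, C7 and C8. C3-S2 drops to a single bond, and C7-C8 drops from a triple to a double bond. The varied group sits on C3, an atom that gains a bond, and O5 stands two bonds away from C3.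

Three questions stand open. Does the exchange alter the barrier? Does it alter the progress of the new bond on the changed carbon, or of the other new bond? And where does the step end in each member?

The energies need a convention: what follows is electronic energy at ωB97M-V/def2-TZVP on geometries from B3LYP-D3(BJ)/def2-SVP in the gas phase, with each barrier counted from the separated molecules, wherever nothing else is named. In the calculation, going from the isopropyl member to the propanoyl member raises the barrier in electronic energy above the separated molecules at ωB97M-V/def2-TZVP//B3LYP-D3(BJ)/def2-SVP in the gas phase by 1.4 kcal/mol, from 19.2 kcal/mol to 20.6 kcal/mol.

Each member's transition state now needs its own look. The reacting atoms form a ring of five atoms in both, and the carbonyl group of the propanoyl member is s-trans. The bond orders are of Wiberg's kind, in the IAO basis, at B3LYP-D3(BJ)/def2-SVP. The bond that starts at the changed carbon, C3-C8, is the one to ask about, and then O5-C7, at the other end of the forming ring. How far has each come in the isopropyl member, how far in the propanoyl member, and how evenly do the two change? The two members are about the same in the mean share of their change in bond order that the two forming bonds have made, the share of its change in bond order that C3-C8 has made, the share of its change in bond order that O5-C7 has made and the synchronicity, all at the transition state. On the position of the saddle point along the path, the transition state is early in both members.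

The step ends at the five-membered ring, and the reaction energy in electronic energy between the separate, relaxed molecules of the two sides at ωB97M-V/def2-TZVP//B3LYP-D3(BJ)/def2-SVP in the gas phase for the isopropyl member, -57.6 kcal/mol, is lower than that for the propanoyl member, -56.3 kcal/mol. A last pair of barriers comes from the method that supplied the geometries: the barrier in electronic energy above the separated molecules at B3LYP-D3(BJ)/def2-SVP in the gas phase for the isopropyl member, 9.2 kcal/mol, is lower than that for the propanoyl member, 11.5 kcal/mol.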